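I begin where the forecaster began. The forecaster pictured a methyl group that would shift from nitrogen to the neighbouring carbanion. I want the structures in front of me before I retell anything else.

The reactant is `C[CH-:6][N:3]([N:9]=[NH2+])[CH3:1]`. C6 carries a formal negative charge and is bonded to N3. N3 bears the methyl carbon C1 and is bonded to N9. The terminal nitrogen beyond N9 carries the formal positive charge. The product is `C[CH:6](/[N:3]=[N:9]\N)[CH3:1]`, drawn with no formal charge. I set the two drawings side by side. C6-C1 forms. C1-N3 breaks. N3-N9 rises to a double bond, and the bond from N9 to the terminal nitrogen drops to a single bond. C1, N3 and C6 are the three reacting atoms, and they make a ring of three atoms at the transition state. That much I take as fixed.

Now the forecaster's argument. The forecaster reasoned that both charges would be cancelled at once. It reasoned that a weak bond and a lone pair would be traded for a strong carbon-carbon bond and a new pi bond (a mistaken tally, since the old pi bond to the terminal nitrogen becomes a lone pair and no pi bond is gained overall). The step was therefore expected to release a great deal of energy. The forecaster judged the carbanion a very reactive nucleophile, and it thought that the departing nitrogen chain would profit from becoming neutral at its terminal nitrogen. Both points should bring the barrier down, in the forecaster's view. The forecaster also thought the methyl group would have to slide over a narrow angle, so it expected a barrier that was not trivial. From the expected release of energy the forecaster concluded that the transition state should look like the reactant. The breaking bond was expected to be only somewhat stretched, and the forming bond was expected to be long still.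

I turn to the geometry of the saddle point. The calculation gives lengths of 2.22 Å for C6-C1 and 1.90 Å for C1-N3 at the transition state. Lengths alone do not tell me how the bonding is shared, and I need a definition for that: by bond order is meant the Wiberg bond order in the IAO basis, by charge the IAO charge, at B3LYP-D3(BJ)/def2-SVP on the data set's geometries. With that fixed, the calculation gives C6-C1 with a bond order of 0.39 at the transition state and C1-N3 with a bond order of 0.49. The two flanking bonds come next, with C6-N3 with a bond order of 1.26 and N3-N9 with a bond order of 1.56. On how far each changing bond has come: C6-C1 has made 38% of its change in bond order, and C1-N3 has made 50% of its change in bond order. For the pair as a whole, the two forming and breaking bonds have made 44% of their change in bond order on average. The calculation also gives a synchronicity of 0.87 at the transition state.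

Now the heights. A convention comes before any energy: energies are given in electronic energy at B3LYP-D3/TZVP in the gas phase, unless something else is named, and a barrier is counted from the reactant as the data set optimised it on its own. The saddle point and the energies, at B3LYP-D3/TZVP, come from the RGD1 data set, which assigned the saddle point to this reaction with a trained classifier and reports no path followed from it at a DFT level; ours, on the data set's geometries, are the bond orders and charges, at B3LYP-D3(BJ)/def2-SVP. For the forward step the calculation gives a barrier of 57.2 kcal/mol in electronic energy at B3LYP-D3/TZVP in the gas phase (above the reactant as the data set optimised it on its own). Between the two sides it gives a reaction energy of -25.5 kcal/mol in electronic energy at B3LYP-D3/TZVP in the gas phase (between the molecules of the two sides, each as the data set optimised it on its own). For the back reaction it gives a reverse barrier in electronic energy at B3LYP-D3/TZVP in the gas phase (above the product as the data set optimised it on its own) that comes to 82.7 kcal/mol.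

I go through the items one at a time. On the forming bond: the blind forecast of 2.20 Å for C6-C1 at the transition state is 0.02 Å shorter than the calculated value and counts as a hit. On the breaking bond: the forecast of 2.05 Å for C1-N3 is 0.15 Å longer than the calculated value and counts as a hit. On the look of the transition state: the blind forecast that the transition state would be early does not hold: this is a central transition state. On the barrier: the blind forecast of 18.0 kcal/mol for the barrier in electronic energy at B3LYP-D3/TZVP in the gas phase (above the reactant as the data set optimised it on its own) lies 39.2 kcal/mol under the calculated value.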